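`C[c:3]1[cH:2][cH:8]c(=O)o[cH:6]1.Br[C:5]#[CH:9]>>C[C:3]1=[CH:2][C@H:8]2C(=O)O[C@@H:6]1[C:5](Br)=[CH:9]2`

`O=c1o[cH:6][c:3](C(F)(F)F)[cH:2][cH:8]1.Br[C:5]#[CH:9]>>O=C1O[C@@H:6]2[C:3](C(F)(F)F)=[CH:2][C@H:8]1[CH:9]=[C:5]2Br`

The pair shown is made of two reactions of a single class: each time, from left to right as drawn, a Diels-Alder reaction of a 2-pyrone with an alkyne.

Both reactions start from the same alkyne, in which C5 carries the bromine and C9 a hydrogen. Each pairs it with a six-membered pyrone ring whose atoms C6, C3, C2 and C8 make up the carbon chain between the ring oxygen and the carbonyl carbon. On the right-hand side of each reaction stands one bridged bicyclic lactone, in which the two molecules of the left-hand side are joined. It has two bonds that the left-hand side lacks: C8-C9 and C6-C5 form, so the former alkyne carbons link the two ends of that chain. No atoms bonded on the left-hand side stand apart on the right-hand side; the changes among existing bonds lie in their order. C8-C2 and C3-C6 drop to a single bond, C2-C3 rises to a double bond, and the triple bond C9-C5 becomes a double bond. The one changed group sits on C3: the methyl member has a methyl group there, the trifluoromethyl member a trifluoromethyl group. On the left-hand side, C3 is a ring carbon next to C6, one of the two ring atoms that gain a new bond, and two bonds away from C8, the other. On the right-hand side, the group stands on C3 at the double bond C2-C3, with C6 adjacent.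

Neither the kind of energy nor the medium changes: each number is an electronic reaction energy in the gas phase; at neither level is a structure relaxed again: reactants and products stand as optimised at B3LYP-D3(BJ)/def2-SVP; lower means more negative or less positive, and a lower member is named only where the two differ by more than 1.0 kcal/mol; both reaction energies are defined alike: the difference between the separate, relaxed molecules of the two sides, with the left-hand side subtracted.

Taken at B3LYP-D3(BJ)/def2-SVP, the reaction energy is -44.6 kcal/mol in the methyl member's case and -43.6 kcal/mol in the trifluoromethyl member's: a difference of 1.0 kcal/mol, too close to call.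

The methyl member has a reaction energy of -46.8 kcal/mol at ωB97M-V/def2-TZVP, the trifluoromethyl member one of -45.4 kcal/mol; the two differ by 1.4 kcal/mol, with the methyl member the lower.

The difference, the trifluoromethyl member's reaction energy less the methyl member's, is what a formal exchange would cost or give: the trifluoromethyl member's reaction forwards together with the methyl member's backwards.

Putting ωB97M-V/def2-TZVP in place of B3LYP-D3(BJ)/def2-SVP shifts the methyl member's reaction energy by -2.2 kcal/mol and the trifluoromethyl member's by -1.8 kcal/mol; that takes the difference from +1.0 kcal/mol to +1.4 kcal/mol: a change of 0.4 kcal/mol.

For 533 counted pairs from 315 reactions of the class, the median sizes are 1.9 kcal/mol for the shift of a reaction energy and 0.4 kcal/mol for the change of a difference; in eight pairs out of ten the change stays at 0.9 kcal/mol or less; a lower member can be named at B3LYP-D3(BJ)/def2-SVP in 414 pairs: at ωB97M-V/def2-TZVP the same member is lower in 391, the other in none, and the call is too close in 23; this pair is one of the pairs counted for the class.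

In the case of one more pair from this class, no correction is applied: the difference at B3LYP-D3(BJ)/def2-SVP is taken over at ωB97M-V/def2-TZVP, and eight times out of ten that misses by 0.9 kcal/mol or less; of the 414 ranked pairs the ranking survives in 391; a difference changes by 0.4 kcal/mol in the median, a reaction energy on its own shifts by 1.9 kcal/mol: at least twice as much; what is measured is the change of level, not the error of either level.

In this pair the difference changes by 0.4 kcal/mol, within the rule's 0.9 kcal/mol; no ranking can be given at B3LYP-D3(BJ)/def2-SVP; at ωB97M-V/def2-TZVP the methyl member is the lower.

How often such an estimate holds was counted on some computed cases of the class; for further cases it may hold less often.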